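I start with the drawing. The reaction is `C[C:6]#[N+:9][O-:3].FC(F)(F)Oc1cccc([CH:1]=[O:4])c1>>C[C:6]1=[N:9][O:3][C@H:1](c2cccc(OC(F)(F)F)c2)[O:4]1`. The left partner is `C[C:6]#[N+:9][O-:3]`. Its C6 carries a methyl group and is triple-bonded to N9. N9 carries the positive formal charge. O3, bonded to N9, carries the negative one. The right partner is `[O:4]=[CH:1]c1cccc(OC(F)(F)F)c1`. Its C1 carries one hydrogen, is double-bonded to O4 and sits on a benzene ring. That ring holds a trifluoromethoxy group in the meta position to C1. So the reacting ends are C6 and O3 of one partner, and O4 and C1 of the other.

The product is `C[C:6]1=[N:9][O:3][C@H:1](c2cccc(OC(F)(F)F)c2)[O:4]1`. It holds a ring of five atoms. I walk round that ring: C6, N9, O3, C1, O4. C6 keeps its methyl group. C1 keeps its hydrogen and its benzene ring, and it is drawn as a stereocentre in the product. Two bonds must form. C6-O4 forms, and O3-C1 forms. O4-C1 drops to a single bond. C6-N9 is drawn triple on the left and double on the right. The formal charges on N9 and O3 are gone in the product.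

The step drawn here, read from left to right, is a 1,3-dipolar cycloaddition of a nitrile oxide to a carbonyl group.

That settles the drawing. Now I need numbers, and I fix what they mean. Here the level is B3LYP-D3(BJ)/def2-SVP in the gas phase, energies are told in electronic energy and a barrier is measured from the complex of the two partners, save where something else is named. Also, the bond orders are of Wiberg's kind, in the IAO basis.

I follow the path from the reactant end. I look at the pair C6 and O4, then at the pair O3 and C1. In the calculation, 26% into the stretch of the path in which the bonds change, the electronic energy at B3LYP-D3(BJ)/def2-SVP in the gas phase stands at 15.7 kcal/mol above the complex of the two partners; C6-O4 is 2.10 Å long (bond order 0.17), O3-C1 is 2.23 Å long (0.19).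

Now the saddle point. Where does the transition state lie? 41% of the stretch of the path in which the bonds change lies before the transition state. How far have the two forming bonds got there? The two forming bonds have made 32% of their change in bond order at the transition state, on average: by that measure (under 40% early, over 60% late) it is early; where it lies on the way, in per cent of the stretch, is another measure. How high is that saddle point? The calculation gives a barrier of 18.0 kcal/mol at B3LYP-D3(BJ)/def2-SVP in the gas phase, in electronic energy, above the complex of the two partners. The step also has a barrier of 17.6 kcal/mol at ωB97M-V/def2-TZVP//B3LYP-D3(BJ)/def2-SVP in the gas phase, in electronic energy, above the complex of the two partners. The path has a single stage.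

I move to the far side of the saddle point. I look at C6-O4 and O3-C1 again. On the computed path, 97% into the stretch of the path in which the bonds change, the electronic energy at B3LYP-D3(BJ)/def2-SVP in the gas phase stands at 16.0 kcal/mol below the complex of the two partners; C6-O4 is 1.39 Å long (bond order 0.99), O3-C1 is 1.54 Å long (0.86). At 97% of that stretch the path is not yet at its end: the energy there lies 4.2 kcal/mol above the minimum at the product end of the path. The whole step carries a -20.2 kcal/mol reaction energy at B3LYP-D3(BJ)/def2-SVP in the gas phase, in electronic energy, between the minima at the two ends of the path. With the geometries unchanged, a better level, ωB97M-V/def2-TZVP, gives this step a reaction energy of -31.1 kcal/mol.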